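`C[C:9](C)=[CH:4][CH2:1][O:2][S@:8](=O)C1CC1>>C[C:9](C)([CH:4]=[CH2:1])[S:8](=O)(C1CC1)=[O:2]`

`COC[S@@:8](=O)[O:2][CH2:1][CH:4]=[C:9](C)C>>COC[S:8](=O)(=[O:2])[C:9](C)(C)[CH:4]=[CH2:1]`

The two reactions drawn here belong to one class: read from left to right, each is a [2,3] rearrangement of an allyl sulfinate to an allyl sulfone.

The single change between the two structures lies in the group on S8: a cyclopropyl ring in the cyclopropyl member, and a methylene carrying a methoxy group in the methoxymethyl member. In each reactant S8 bears this group, a terminal oxygen and O2, and O2 links S8 to an allyl chain. Along that chain C1 is a methylene, C4 is a methine, and a double bond joins C4 to C9, which carries two methyl groups. The bond changes as drawn are the same for both members. The C9-S8 bond forms and the C1-O2 bond breaks. C4-C1 rises to a double bond, C9-C4 drops to a single bond, and O2-S8 rises to a double bond. The varied group is attached directly to S8, an atom that gains a bond, and its own bonds are drawn alike on both sides of each reaction. In each product S8 carries two oxygens, the varied group and C9. C9 is a quaternary carbon bearing the two methyl groups and a vinyl group made up of C4 and C1.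

For either member a barrier is the height above the reactant at its lowest located minimum; one set of geometries, from B3LYP-D3(BJ)/def2-SVP, serves both levels; all barriers here are electronic energies in the gas phase; which barrier is the lower is said only for gaps over 1.0 kcal/mol. At B3LYP-D3(BJ)/def2-SVP, the cyclopropyl member has a barrier of 32.1 kcal/mol and the methoxymethyl member one of 31.3 kcal/mol: the two lie 0.8 kcal/mol apart, too close to call. The cyclopropyl member comes to a barrier of 33.6 kcal/mol at ωB97M-V/def2-TZVP, the methoxymethyl member to one of 32.1 kcal/mol, a gap of 1.5 kcal/mol with the methoxymethyl member as the lower. The barriers move by +1.5 kcal/mol for the cyclopropyl member and by +0.8 kcal/mol for the methoxymethyl member between B3LYP-D3(BJ)/def2-SVP and ωB97M-V/def2-TZVP: the gap (the methoxymethyl member's barrier less the cyclopropyl member's) goes from -0.8 kcal/mol to -1.5 kcal/mol and so moves by 0.7 kcal/mol. Across 69 counted pairs of 54 reactions in this class, barriers move by 1.2 kcal/mol in the median, gaps by 0.5 kcal/mol, each taken without its sign; in eight of ten pairs the gap moves by 0.9 kcal/mol at most; where the gap is called at B3LYP-D3(BJ)/def2-SVP, in 43 pairs, the order holds at ωB97M-V/def2-TZVP in 36, turns in none and is too close to call in 7; this pair is among those counted. As for a further pair of this class, the estimate of the gap at ωB97M-V/def2-TZVP is the gap at B3LYP-D3(BJ)/def2-SVP, to within 0.9 kcal/mol in eight cases of ten; a barrier by itself moves by 1.2 kcal/mol in the median, at least twice as far as a gap (0.5 kcal/mol); none of these numbers says how accurate either level is. For this pair the gap's move is 0.7 kcal/mol: within the 0.9 kcal/mol that covers eight cases of ten; the order of the two is too close to call at B3LYP-D3(BJ)/def2-SVP and called at ωB97M-V/def2-TZVP, with the methoxymethyl member the lower.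

How often such an estimate holds was counted on some computed cases of the class; for further cases it may hold less often.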